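`COC(=O)c1ccc([SiH2:3][CH2:2][C:8]#[N:4])cc1`

We have a silicon, Si3, that carries two hydrogens and a benzene ring with an ester group para to it, and beside it sits the methylene carbon C2, which bears the cyano group of C8 and N4: `COC(=O)c1ccc([SiH2:3][CH2:2][C:8]#[N:4])cc1>>COC(=O)c1ccc([SiH2:3][N:4]=[C:8]=[CH2:2])cc1`. On the right-hand side N4 carries Si3. Reading across, Si3-N4 forms and Si3-C2 breaks; C2-C8 rises to a double bond, and the carbon-nitrogen triple bond of the cyano group becomes a double bond.

The step drawn here, read from left to right, is a 1,3 shift of silicon from carbon to nitrogen in alpha-silyl nitriles.

Let us first think it through from the drawing. The forecaster pictured one unimolecular migration with Si3 bridging C2 and N4. It reasoned that silicon should tolerate a hypervalent arrangement. The forecaster argued that N4 would have to bend toward Si3 from a linear nitrile. The forecaster expected the ester group to make silicon slightly more electrophilic and so ease the barrier a little. The forecaster thought the new silicon-nitrogen bond would favour the product. It reasoned that the nitrile triple bond would favour the reactant. The forecaster concluded that the nitrile side should win slightly and that the step should run uphill.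

Now we turn to the calculation. For the numbers, unless something else is named, an energy here is an electronic energy at ωB97M-V/def2-TZVP on geometries from B3LYP-D3(BJ)/def2-SVP in the gas phase and a barrier is counted from the reactant at its lowest located minimum. How high is the saddle point? We arrive at a barrier that comes to 51.5 kcal/mol in electronic energy above the reactant at its lowest located minimum at ωB97M-V/def2-TZVP//B3LYP-D3(BJ)/def2-SVP in the gas phase. The blind forecast of 38.0 kcal/mol for the barrier in electronic energy above the reactant at its lowest located minimum at ωB97M-V/def2-TZVP//B3LYP-D3(BJ)/def2-SVP in the gas phase came out 13.5 kcal/mol too low.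

From where do we count? The minimum at the reactant end of the path is a starting point of its own, and from there we read a barrier that comes to 50.6 kcal/mol in electronic energy above the minimum at the reactant end of the path at ωB97M-V/def2-TZVP//B3LYP-D3(BJ)/def2-SVP in the gas phase.

Next we hold the structures and vary the method. Keeping the structures of the saddle point and of the minima on both sides as B3LYP-D3(BJ)/def2-SVP gave them, the barrier in electronic energy above the reactant at its lowest located minimum in the gas phase is 54.7 kcal/mol at B3LYP-D3(BJ)/def2-SVP, 53.8 kcal/mol at B3LYP/6-31G(d), 56.1 kcal/mol at ωB97X-D/6-311+G(d,p), 53.3 kcal/mol at ωB97X-D/def2-TZVP and 51.5 kcal/mol at ωB97M-V/def2-TZVP. We can set each against the method that made the geometries. Set against B3LYP-D3(BJ)/def2-SVP, B3LYP/6-31G(d)//B3LYP-D3(BJ)/def2-SVP moves the barrier, counted from the reactant at its lowest located minimum, by 0.9 kcal/mol: the two values count as about the same; both barriers are in electronic energy in the gas phase. Likewise, set against B3LYP-D3(BJ)/def2-SVP, ωB97X-D/6-311+G(d,p)//B3LYP-D3(BJ)/def2-SVP raises the barrier, counted from the reactant at its lowest located minimum, by 1.4 kcal/mol; both barriers are in electronic energy in the gas phase. And set against B3LYP-D3(BJ)/def2-SVP, ωB97X-D/def2-TZVP//B3LYP-D3(BJ)/def2-SVP lowers the barrier, counted from the reactant at its lowest located minimum, by 1.4 kcal/mol; both barriers are in electronic energy in the gas phase.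

Where does the step lead? We end on the product side, `C=C=N[SiH2]c1ccc(C(=O)OC)cc1`. The step carries a reaction energy that comes to 10.3 kcal/mol in electronic energy between the reactant and the product, each at its lowest located minimum at ωB97M-V/def2-TZVP//B3LYP-D3(BJ)/def2-SVP in the gas phase. The blind forecast of 6.0 kcal/mol for the reaction energy in electronic energy between the reactant and the product, each at its lowest located minimum at ωB97M-V/def2-TZVP//B3LYP-D3(BJ)/def2-SVP in the gas phase came out 4.3 kcal/mol too low. The path shows a reaction energy that comes to 9.3 kcal/mol in electronic energy between the minima at the two ends of the path at ωB97M-V/def2-TZVP//B3LYP-D3(BJ)/def2-SVP in the gas phase. The calculation gives a reaction energy that comes to 7.8 kcal/mol in electronic energy between the minima at the two ends of the path at B3LYP-D3(BJ)/def2-SVP in the gas phase.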